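`C[N:5]([CH:6]=[O:2])[SiH:4](C)C`

The question is what replacing the hydrogen on C6 by a dimethoxymethyl group does to the barrier of the silyl shift from N5 to O2 in a silyl amide. In the hydrogen member, `C[N:5]([CH:6]=[O:2])[SiH:4](C)C`, N5 carries a methyl group, the dimethylsilyl group through Si4, and the carbonyl carbon C6, and C6 bears a hydrogen atom beside its double bond to O2. In the dimethoxymethyl member, `COC(OC)[C:6](=[O:2])[N:5](C)[SiH:4](C)C`, the same atoms stand in the same places, and C6 bears a carbon with two methoxy groups in place of the hydrogen. Si4-O2 forms and Si4-N5 breaks, giving `C/[N:5]=[CH:6]/[O:2][SiH:4](C)C` in the hydrogen member and `C/[N:5]=[C:6](/[O:2][SiH:4](C)C)C(OC)OC` in the dimethoxymethyl member. N5-C6 rises to a double bond and C6-O2 drops to a single bond. The varied group sits on C6, next to the two atoms N5 and O2 between which Si4 moves.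

The forecaster pictured a transition state with a cation-like silicon and an anion-like nitrogen-carbon-oxygen fragment. A group on C6 that pulls electron density through the bonds should stabilise that fragment. The forecaster judged that the two oxygen atoms would make the dimethoxymethyl group such a group, and it expected that member to have the lower barrier. It also expected the group to raise the energy of the reactant a little. The forecaster reasoned that the group would act only inductively from one bond away, so it expected a gap of limited size.

Unless something else is named, an energy here is an electronic energy at ωB97M-V/def2-TZVP on geometries from B3LYP-D3(BJ)/def2-SVP in the gas phase, and a barrier is counted from the reactant at its lowest located minimum. On the ordering of the two members, the blind forecast that the dimethoxymethyl member would have the lower barrier holds: the barrier in electronic energy above the reactant at its lowest located minimum at ωB97M-V/def2-TZVP//B3LYP-D3(BJ)/def2-SVP in the gas phase for the dimethoxymethyl member, 15.4 kcal/mol, is lower than that for the hydrogen member, 17.6 kcal/mol. The blind forecast of 2.0 kcal/mol for the gap by which the dimethoxymethyl member would lie below the other, both barriers taken in electronic energy above the reactant at its lowest located minimum at ωB97M-V/def2-TZVP//B3LYP-D3(BJ)/def2-SVP in the gas phase, came out 0.2 kcal/mol too small, which counts as a hit. In the calculation, the barrier in electronic energy above the reactant at its lowest located minimum at ωB97M-V/def2-TZVP//B3LYP-D3(BJ)/def2-SVP in the gas phase of the dimethoxymethyl member lies 2.2 kcal/mol below that of the hydrogen member.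

Next come the two transition states. The bond orders are of Wiberg's kind, in the IAO basis and the charges are IAO charges, at B3LYP-D3(BJ)/def2-SVP. At each of them the questions are how far Si4-O2 and Si4-N5 have come, what charges sit on Si4, N5 and O2, and how evenly the bonds change. The two members are about the same in the mean share of their change in bond order that the two forming and breaking bonds have made, the charge on Si4, the charge on N5, the charge on O2 and the synchronicity, all at the transition state. Along the path, the transition state is central in both members. For the end of the step, the reaction energy in electronic energy between the separate, relaxed molecules of the two sides at ωB97M-V/def2-TZVP//B3LYP-D3(BJ)/def2-SVP in the gas phase for the dimethoxymethyl member, 3.9 kcal/mol, is higher than that for the hydrogen member, 2.5 kcal/mol. How does the comparison of the barriers look with the method that supplied the geometries? Finally, the barrier in electronic energy above the reactant at its lowest located minimum at B3LYP-D3(BJ)/def2-SVP in the gas phase for the dimethoxymethyl member, 17.9 kcal/mol, is lower than that for the hydrogen member, 20.0 kcal/mol.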